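Let me look at what sits on the reacting atoms. I take the tert-butyl member, `CC(C)(C)[C@:7]1(C)[CH:1]=[CH:4][O:3]1`, as my drawing. The ring has four atoms: O3, C4, C1 and C7. C7 is the saturated ring carbon, and it carries a methyl group and the tert-butyl group. C1 and C4 each carry one hydrogen and share the drawn double bond. O3 carries nothing beyond the ring.

The step is `CC(C)(C)[C@:7]1(C)[CH:1]=[CH:4][O:3]1>>CC(C)(C)/[C:7](C)=[CH:1]/[CH:4]=[O:3]`. O3-C7 breaks. O3-C4 rises to a double bond. C1-C7 rises to a double bond. C4-C1 drops to a single bond. The ring unrolls into an open chain with an aldehyde at one end.

All six members do this. The methyl group stays on C7 throughout the series. Only the second group on C7 changes, and it stands directly on a ring carbon that loses its bond to oxygen.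

I sort the members by the atom that joins this group to C7. The fluoro member, `C[C@]1(F)C=CO1`, and the chloro member, `C[C@]1(Cl)C=CO1`, put a halogen there. The isopropoxy member, `CC(C)O[C@]1(C)C=CO1`, puts an oxygen there. The tert-butyl member puts a saturated carbon there. The 4-methoxyphenyl member, `COc1ccc([C@]2(C)C=CO2)cc1`, and the 3-methoxyphenyl member, `COc1cccc([C@@]2(C)C=CO2)c1`, put a benzene ring carbon there. Those two differ in the place of the methoxy group on the ring, para in one and meta in the other.

What would a forecaster make of these structures? The forecaster reasoned that the electron pair of the breaking bond would lean toward oxygen and leave C7 partly positive. Whatever helps an electron-poor C7 should lower the barrier, and whatever pulls density from it should raise the barrier. The isopropoxy member should come lowest, with an oxygen lone pair that could feed C7 directly. The forecaster expected the 4-methoxyphenyl member next, with the para methoxy pushing density through the ring. The 3-methoxyphenyl member should sit a little above that, with a meta methoxy acting as mildly withdrawing. The forecaster judged that the chloro member would land in the middle, with a polarizable lone pair and a moderate inductive pull. The tert-butyl member should stand above the chloro member, with no lone pair and no conjugation to offer. The forecaster expected the fluoro member at the top, with the strongest inductive pull and poor lone-pair donation, though that last premise is probably mistaken, since a fluorine lone pair overlaps well with an adjacent electron-poor carbon. Its fluorine should also tighten the bond that must break.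

Time for the numbers. For the energies, the level is ωB97M-V/def2-TZVP//B3LYP-D3(BJ)/def2-SVP in the gas phase and the energies are given in electronic energy, unless something else is named; a barrier is counted from the reactant at its lowest located minimum.

The blind forecast that the barriers would rise in the order the isopropoxy member, the 4-methoxyphenyl member, the 3-methoxyphenyl member, the chloro member, the tert-butyl member and the fluoro member does not hold: in rising order of the barrier in electronic energy above the reactant at its lowest located minimum at ωB97M-V/def2-TZVP//B3LYP-D3(BJ)/def2-SVP in the gas phase: the isopropoxy member, 12.1 kcal/mol; the 4-methoxyphenyl member, 21.3 kcal/mol; the fluoro member, 23.0 kcal/mol; the chloro member, 24.5 kcal/mol, and the 3-methoxyphenyl member, 24.7 kcal/mol, about the same; the tert-butyl member, 27.5 kcal/mol.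

I keep in view a range of 15.4 kcal/mol between the lowest and the highest value of the barrier in electronic energy above the reactant at its lowest located minimum at ωB97M-V/def2-TZVP//B3LYP-D3(BJ)/def2-SVP in the gas phase in the series.

Now I go to the saddle points themselves, with one convention: by bond order is meant the Wiberg bond order in the IAO basis, by charge the IAO charge, at B3LYP-D3(BJ)/def2-SVP.

How far has O3-C7 stretched? The optimised structures have an O3-C7 distance of 2.11 Å at the transition state of the isopropoxy member and an O3-C7 distance of 2.10 Å at the transition state of the tert-butyl member. Beside them I set an O3-C7 distance of 2.07 Å at the transition state of the 3-methoxyphenyl member and an O3-C7 distance of 2.07 Å at the transition state of the 4-methoxyphenyl member. The two halogen members come with an O3-C7 distance of 2.02 Å at the transition state of the fluoro member and an O3-C7 distance of 2.02 Å at the transition state of the chloro member.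

Where on the path do these saddle points sit? The transition state of the isopropoxy member is late, and the transition state of the tert-butyl member is central. Among the others, the transition state of the fluoro member is central, and the transition state of the 4-methoxyphenyl member is central.

Now the charge on O3, member by member. I write down O3 with a charge of -0.52 e at the transition state of the isopropoxy member and O3 with a charge of -0.48 e at the transition state of the tert-butyl member. Next come O3 with a charge of -0.48 e at the transition state of the 4-methoxyphenyl member and O3 with a charge of -0.47 e at the transition state of the 3-methoxyphenyl member. The halogen members give O3 with a charge of -0.45 e at the transition state of the fluoro member and O3 with a charge of -0.44 e at the transition state of the chloro member.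

Does the charge on O3 go along with the barrier here?

Among the six members, in seven of the nine pairs that differ in both, the lower barrier in electronic energy above the reactant at its lowest located minimum at ωB97M-V/def2-TZVP//B3LYP-D3(BJ)/def2-SVP in the gas phase goes with the more negative charge on O3 at the transition state, in the other two with the less negative; in five further pairs the barrier differs though that charge does not.

The next atom is C7. In rising order of the charge on C7 at the transition state: the chloro member, 0.22 e, and the 4-methoxyphenyl member, 0.23 e, and the 3-methoxyphenyl member, 0.24 e, about the same; the tert-butyl member, 0.27 e; the isopropoxy member, 0.42 e; the fluoro member, 0.50 e.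

Last, I turn from the saddle points to the two ends of the step. The ring opens in every member, and I start with a reaction energy for the tert-butyl member of -21.0 kcal/mol in electronic energy between the separate, relaxed molecules of the two sides at ωB97M-V/def2-TZVP//B3LYP-D3(BJ)/def2-SVP in the gas phase. Beside it goes a reaction energy for the fluoro member of -21.9 kcal/mol in electronic energy between the separate, relaxed molecules of the two sides at ωB97M-V/def2-TZVP//B3LYP-D3(BJ)/def2-SVP in the gas phase. Next I note a reaction energy for the 3-methoxyphenyl member of -23.0 kcal/mol in electronic energy between the separate, relaxed molecules of the two sides at ωB97M-V/def2-TZVP//B3LYP-D3(BJ)/def2-SVP in the gas phase. The calculation adds a reaction energy for the chloro member of -23.3 kcal/mol in electronic energy between the separate, relaxed molecules of the two sides at ωB97M-V/def2-TZVP//B3LYP-D3(BJ)/def2-SVP in the gas phase. Then comes a reaction energy for the 4-methoxyphenyl member of -23.9 kcal/mol in electronic energy between the separate, relaxed molecules of the two sides at ωB97M-V/def2-TZVP//B3LYP-D3(BJ)/def2-SVP in the gas phase. I also take a reaction energy for the isopropoxy member of -24.5 kcal/mol in electronic energy between the separate, relaxed molecules of the two sides at ωB97M-V/def2-TZVP//B3LYP-D3(BJ)/def2-SVP in the gas phase.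

Does the reaction energy go along with the barrier here?

Among the six members, in eight of the ten pairs that differ in both, the lower barrier in electronic energy above the reactant at its lowest located minimum at ωB97M-V/def2-TZVP//B3LYP-D3(BJ)/def2-SVP in the gas phase goes with the lower reaction energy between the separate, relaxed molecules of the two sides, in the other two with the higher; in four further pairs the barrier differs though the reaction energy does not.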